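The reactant `Clc1ccc(/[CH:6]=[CH:2]/[CH2:4][O:1][CH:9]=[CH2:5])cc1` is an allyl vinyl ether. Its ether oxygen O1 joins two unsaturated arms. On one side stands the methylene carbon C4, which leads through C2 to C6, and C6 bears the para-chlorophenyl ring. On the other side stands the vinyl group made of C9 and the terminal methylene C5. In the product `Clc1ccc([C@@H:6]([CH2:5][CH:9]=[O:1])[CH:2]=[CH2:4])cc1` the chlorophenyl ring still sits on C6, which has become a stereogenic carbon with four different neighbours. O1 has become the oxygen of an aldehyde group. The drawn structures fix the bookkeeping. C5-C6 forms. O1-C4 breaks. C9-O1 rises to a double bond, and so does C4-C2. C5-C9 drops to a single bond, as does C2-C6. The six reacting atoms make up a ring of six atoms at the transition state, and the path treated here is the one with the boat shape.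

What would one say from the structures alone? The forecaster reasoned that a sigmatropic shift through such a ring should make and break its bonds in a single kinetic stage. It reasoned that the changes would still not need to be perfectly synchronous. The forecaster argued that the vinyloxy part could stabilise negative charge on oxygen, while the aryl group on C6 could stabilise positive character at the benzylic end. The forecaster thought that the aryl group would have to give up part of its conjugation as the new bond is made, so the carbon-oxygen cleavage was expected to come before the carbon-carbon bond formation. For the height, the forecaster assumed that the aryl group would take something off the usual chair value and that the boat shape would add back more than that. The transition state was expected to lie about midway along the bond changes.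

Two conventions are needed for following the path: by bond order is meant the Wiberg bond order in the IAO basis, and energies are given in electronic energy at B3LYP-D3(BJ)/def2-SVP in the gas phase, unless something else is named, and a barrier is counted from the minimum at the reactant end of the path. The place to look on the way up is the pair of ends, C4 leaving O1 and C5 facing C6: 24% into the stretch of the path in which the bonds change, the electronic energy at B3LYP-D3(BJ)/def2-SVP in the gas phase stands at 27.0 kcal/mol above the minimum at the reactant end of the path; C5-C6 is 2.62 Å long (bond order 0.11), O1-C4 is 1.82 Å long (0.59). At the top of the profile the calculation gives a barrier of 30.5 kcal/mol in electronic energy above the minimum at the reactant end of the path at B3LYP-D3(BJ)/def2-SVP in the gas phase. A single-point energy on the same geometries yields a barrier of 37.1 kcal/mol in electronic energy above the minimum at the reactant end of the path at ωB97M-V/def2-TZVP//B3LYP-D3(BJ)/def2-SVP in the gas phase. As to the height, the blind forecast of 32.0 kcal/mol for the barrier in electronic energy above the minimum at the reactant end of the path at B3LYP-D3(BJ)/def2-SVP in the gas phase lies 1.5 kcal/mol over the calculated value and counts as a hit. The location of the saddle point along the bond changes comes next. The transition state comes at 42% of the stretch of the path in which the bonds change. On that location: the blind forecast that the transition state would be central holds: judged by how far the bond changes have come, the transition state is central. How do the two sigma bonds share the stretch? O1-C4 is half changed at 32% of the stretch of the path in which the bonds change, and C5-C6 is half changed at 61% of that stretch. For the sequence of the two, the blind forecast that O1-C4 would change before C5-C6 along the path holds: along the path O1-C4 changes before C5-C6. The forecast that the path would run in one stage holds: the path has a single stage. What remains is the product end, where the same two distances are to be read again: 99% into the stretch of the path in which the bonds change, the electronic energy at B3LYP-D3(BJ)/def2-SVP in the gas phase stands at 5.9 kcal/mol above the minimum at the reactant end of the path; C5-C6 is 1.71 Å long (bond order 0.88), O1-C4 is 2.55 Å long (0.02).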